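`C=[CH:7][N:3](N)C[CH:9]=[C:4](O)O`

Two hydroxyl groups sit on C4 and an amino group sits on N3 in the step drawn as `C=[CH:7][N:3](N)C[CH:9]=[C:4](O)O>>C=[CH:7][C:4](O)(O)[C@H:9]1C[N:3]1N`. The steps of one class all share one pattern of changing bonds between the same elements; in this step a carbon-carbon bond forms, a carbon-nitrogen bond forms, a carbon-nitrogen bond breaks and a carbon-carbon double bond becomes a single bond; the members are steps that start from one molecule, taken from two public data sets and computed anew. For the class it counts which bonds change and which of them share an atom, nothing else in the molecule; no member has more than 10 non-hydrogen atoms.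

What is the reactant? It is an open chain with N3 as its branch point. Besides the amino group, N3 carries a vinyl group attached through C7 and a methylene carbon that links it to C9. C9 bears one hydrogen and is double-bonded to C4.

Which bonds change? C4-C7 forms and N3-C9 forms, while N3-C7 breaks and C4-C9 drops to a single bond. At the saddle point the reacting atoms N3, C7, C4 and C9 form a ring of four atoms.

What is new in the product? It is an isomer of the reactant with a three-membered ring made up of N3, C9 and the methylene carbon. N3 now bears the amino group and its two ring bonds. C9 is a stereocentre as drawn, bearing hydrogen and C4. C4 bears both hydroxyl groups and C7, the vinyl carbon.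

The geometries come from B3LYP-D3(BJ)/def2-SVP; the barriers, electronic energies in the gas phase, count from the minimum at the reactant end of the path.

-2.5 kcal/mol: by so much this step's barrier moves from B3LYP-D3(BJ)/def2-SVP, 78.1 kcal/mol, to ωB97M-V/def2-TZVP, 75.6 kcal/mol. The class's own record, 182 steps computed alike: a median move of -1.7 kcal/mol, eight of ten from -3.8 kcal/mol to +2.4 kcal/mol: this step lies inside that span. Here the allowance outweighs the class's median move, -1.7 kcal/mol; what carries over to a next step computed alike is the barrier at B3LYP-D3(BJ)/def2-SVP plus the class's median, with an allowance of 4.1 kcal/mol, as an estimate of the barrier at ωB97M-V/def2-TZVP: it held in eight of ten or more of these steps. With nothing added this step's barrier at B3LYP-D3(BJ)/def2-SVP lies 2.5 kcal/mol from the one at ωB97M-V/def2-TZVP; the class's median brings it to 76.4 kcal/mol, which is 0.8 kcal/mol off: within the allowance. This step is one of the 182 steps counted.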